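What happens in `c1(F)ccc(cc1)[C@H]1[N:8](CCc2ccccc21)CC[C@H]1CN2CCC1CC2.[CH3:2][Cl:7]>>Fc1ccc([C@@H]2c3ccccc3CC[N@@+:8]2(CC[C@H]2CN3CCC2CC3)[CH3:2])cc1.[Cl-:7]`, how high does the barrier lie, and how long are the two changing bonds at the transition state?

On seeing the structures the forecaster thought that N8 would attack C2 from the rear and drive out the chloride in a single move. Let us read the drawing before going on. N8 sits in a ring fused to a benzene ring, and its side chain carries a bicyclic cage amine. The ring carbon next to N8 bears a fluorophenyl group. In chloromethane C2 is bonded to Cl7. In the product N8 carries a positive charge and four carbon substituents, and Cl7 is a chloride ion. N8-C2 forms and C2-Cl7 breaks. In kind, the step is a halide displacement at carbon by a tertiary amine.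

Now the height of the barrier. The forecaster reasoned that nothing around the molecules would cushion the separating charges, which should push the barrier up. It judged N8 to be a basic and polarizable nitrogen that should bring the barrier down. The forecaster expected the branched carbon beside N8 to add a small cost at the approach to the lone pair. It thought the aryl groups would weaken the nucleophile slightly. The large polarizable framework should help with the growing dipole and attract the departing chloride. The forecaster concluded that these effects would balance at one definite barrier.

Then the geometry. The forecaster reasoned that the poorly stabilized chloride would have to depart far enough to gain charge, so C2-Cl7 should be stretched well beyond its normal length. It expected the size of the amine to keep N8-C2 relatively long.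

Now to the calculation. Both geometries and energies rest on OrbMol v2 (a neural network potential). Barriers count from the isolated molecules, as gas-phase electronic energy, where nothing else is named.

How high is the step? The calculation arrives at a barrier of 24.1 kcal/mol. On the height, the blind forecast of 23.0 kcal/mol for the barrier turned out 1.1 kcal/mol too low. The path was traced from one initial conformer.

Wiberg bond orders and charges stem from GFN2-xTB.

Take C2-Cl7. Chloromethane on the reactant side has C2-Cl7 at 1.79 Å at the reactant end. The saddle point shows a bond order of 0.50 for C2-Cl7 at the transition state. That same structure has C2-Cl7 at 2.33 Å in the transition structure. The guess of 2.40 Å for C2-Cl7 proved 0.07 Å too long.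

Now N8-C2. The product has N8-C2 measuring 1.50 Å at the path's product end. The saddle point carries a bond order of 0.42 for N8-C2 at the transition state. Its geometry gives an N8-C2 separation of 1.94 Å at the saddle; for this bond, the guess of 2.02 Å for N8-C2 lay 0.08 Å too long. The potential was trained to match ωB97M-V with def2-TZVPD.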